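Read from the drawing, the step `C[S@:4](=[O:2])[S:6][CH2:8]c1ccccc1Cl>>C[S:4][OH:2].Clc1ccccc1[CH:8]=[S:6]` has a methyl group on S4 and an ortho-chlorophenyl group on C8, with O2 doubly bonded to S4 and H8 one of the two hydrogens on C8.

As drawn, from left to right, this step is a syn elimination of a thiosulfinate over five centres, giving a thiocarbonyl compound and a sulfenic acid.

The reactant, `C[S@:4](=[O:2])[S:6][CH2:8]c1ccccc1Cl`, is the thiosulfinate: S4 and the benzylic carbon C8 are joined through S6. As drawn, S4 is a stereocentre here and carries no stereo mark in the sulfenic acid. All species are drawn without formal charges. The product side holds two molecules. `C[S:4][OH:2]` is the sulfenic acid, which contains S4, O2 and H8; `Clc1ccccc1[CH:8]=[S:6]` is the thiocarbonyl compound, which contains C8, S6 and the chlorinated ring. O2 and S6 share S4 as a neighbour in the reactant and end in different molecules. The new bond on the product side is H8-O2. Two bonds are gone: H8-C8 and S6-S4. C8-S6 rises to a double bond, and S4-O2 drops to a single bond. The five atoms O2, S4, S6, C8 and H8 form the ring of the transition state.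

Geometries, harmonic frequencies and energies are all computed at B3LYP-D3(BJ)/def2-SVP in the gas phase; in this class one molecule becomes two; for both reaction energies the reactant side's energy is taken off the product side's: a difference between the separate, relaxed molecules of the two sides. A correction of -2.1 kcal/mol leads from this step's reaction energy of 15.0 kcal/mol in electronic energy to 12.9 kcal/mol with zero-point energy. The correction is a change in zero-point energy, the energy that every vibration keeps even at absolute zero: one molecule ends as two, so some vibrations have turned into free motion, and the product side holds less zero-point energy. Class aside, over 8,144 computed steps in which one molecule becomes two, none larger than 24 non-hydrogen atoms, -3.8 kcal/mol is the median correction, and from -5.0 kcal/mol to -2.4 kcal/mol lie four in five; a step of an unknown class can go by this: take 3.8 kcal/mol off its electronic reaction energy, give or take 1.4 kcal/mol. For the 83 steps counted in this class alone the correction has a median of -2.5 kcal/mol and spans -2.8 kcal/mol to -2.0 kcal/mol in four cases of five; the step told here stands inside that range. For a further step of the class: take 2.5 kcal/mol off its electronic reaction energy to obtain the one with zero-point energy; margin 0.5 kcal/mol, as far as that range reaches from the median; neither margin says how accurate a reaction energy is at this level: each measures the spread of the correction. For this step the count of molecules alone leads to 11.2 kcal/mol, the calculation to 12.9 kcal/mol: a gap of 1.7 kcal/mol, outside the count's margin of 1.4 kcal/mol. With the class's median instead, 15.0 kcal/mol less 2.5 kcal/mol makes 12.5 kcal/mol, 0.4 kcal/mol away from the computed 12.9 kcal/mol, inside the class's margin of 0.5 kcal/mol; of the two the class's rule lands nearer.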